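`C/[C:5](c1cccc(C(F)(F)F)c1)=[S+:3]\[O-:7].CC(=O)[C:6]#[CH:9]`

Let us begin with what is drawn on the board. On the left, C5 carries a methyl group and an aryl ring with a trifluoromethyl group, and it is double-bonded to S3, which bears O7. In the partner, C6 carries an acetyl group and is triple-bonded to C9, the terminal carbon with its hydrogen. The whole step reads `C/[C:5](c1cccc(C(F)(F)F)c1)=[S+:3]\[O-:7].CC(=O)[C:6]#[CH:9]>>CC(=O)[C:6]1=[CH:9][C@:5](C)(c2cccc(C(F)(F)F)c2)[S:3][O:7]1`. Reading across, C5-C9 forms, O7-C6 forms, C5-S3 drops to a single bond, and C6-C9 drops to a double bond. The product carries a five-membered ring of C5, C9, C6, O7 and S3.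

The step drawn here, read from left to right, is a 1,3-dipolar cycloaddition of a sulfine (a thiocarbonyl oxide) to an alkyne.

What height should we write beside the arrow? The forecaster reasoned that C5 should act as the nucleophilic end of the dipole and pair with the electrophilic terminal carbon C9, and that O7 should meet C6. It reasoned that this matched pairing should ease the barrier against an unactivated alkyne. The trifluoromethyl group and the substituents on C5 were expected to cost something, but the forecaster judged that the acetyl activation would outweigh them. The forecaster thought the loss of the weak thiocarbonyl pi bond and the new strong carbon-oxygen sigma bond should make the step clearly downhill. It expected the weak sulfur-oxygen single bond in the ring and the lost charge separation to temper that release.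

Now we need numbers. Energies are given in electronic energy at ωB97M-V/def2-TZVP//B3LYP-D3(BJ)/def2-SVP in the gas phase, unless something else is named, and a barrier is counted from the separated molecules. For the climb to the saddle point, the calculation gives a barrier of 18.0 kcal/mol in electronic energy above the separated molecules at ωB97M-V/def2-TZVP//B3LYP-D3(BJ)/def2-SVP in the gas phase. The blind forecast of 13.0 kcal/mol for the barrier in electronic energy above the separated molecules at ωB97M-V/def2-TZVP//B3LYP-D3(BJ)/def2-SVP in the gas phase came out 5.0 kcal/mol too low.

We can now walk through the kinds of energy. Zero-point energy is the vibrational energy that every molecule keeps even in its lowest state. Counting it, we arrive at a barrier of 18.9 kcal/mol in electronic energy with zero-point energy above the separated molecules at ωB97M-V/def2-TZVP//B3LYP-D3(BJ)/def2-SVP in the gas phase. Enthalpy brings us to a barrier of 18.4 kcal/mol in enthalpy above the separated molecules at ωB97M-V/def2-TZVP//B3LYP-D3(BJ)/def2-SVP in the gas phase. Next comes a barrier of 31.8 kcal/mol in free energy (harmonic, 1 atm) above the separated molecules at ωB97M-V/def2-TZVP//B3LYP-D3(BJ)/def2-SVP in the gas phase. The treatment of the low modes gives a barrier of 32.9 kcal/mol in free energy (low modes after Grimme, 1 atm) above the separated molecules at ωB97M-V/def2-TZVP//B3LYP-D3(BJ)/def2-SVP in the gas phase. The standard state enters last, with a barrier of 29.9 kcal/mol in free energy (harmonic, 1 M) above the separated molecules at ωB97M-V/def2-TZVP//B3LYP-D3(BJ)/def2-SVP in the gas phase and a barrier of 31.0 kcal/mol in free energy (low modes after Grimme, 1 M) above the separated molecules at ωB97M-V/def2-TZVP//B3LYP-D3(BJ)/def2-SVP in the gas phase.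

Now we turn to the levels of theory. With the saddle point and the minima on both sides kept as optimised at B3LYP-D3(BJ)/def2-SVP, the barrier in electronic energy above the separated molecules in the gas phase comes to 8.2 kcal/mol at B3LYP-D3(BJ)/def2-SVP, 11.4 kcal/mol at M06-2X/6-31G(d), 13.2 kcal/mol at ωB97X-D/def2-SVP and 18.0 kcal/mol at ωB97M-V/def2-TZVP. We can also take the comparison one level at a time. Set against B3LYP-D3(BJ)/def2-SVP, M06-2X/6-31G(d)//B3LYP-D3(BJ)/def2-SVP raises the barrier, counted from the separated molecules, by 3.2 kcal/mol, both in electronic energy in the gas phase. Then, set against B3LYP-D3(BJ)/def2-SVP, ωB97X-D/def2-SVP//B3LYP-D3(BJ)/def2-SVP raises the barrier, counted from the separated molecules, by 5.0 kcal/mol, both in electronic energy in the gas phase.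

The continuum solvents come last on our list. Going from the gas phase to a conductor-like polarizable continuum model of toluene at B3LYP-D3(BJ)/def2-SVP, in electronic energy, raises the barrier, counted from the separated molecules, by 1.6 kcal/mol, and going from the gas phase to the SMD (solvation model based on density) continuum model of toluene at B3LYP-D3(BJ)/def2-SVP, in electronic energy, raises the barrier, counted from the separated molecules, by 1.5 kcal/mol. Going from the gas phase to a conductor-like polarizable continuum model of acetonitrile at B3LYP-D3(BJ)/def2-SVP, in electronic energy, raises the barrier, counted from the separated molecules, by 2.7 kcal/mol, and going from the gas phase to the SMD (solvation model based on density) continuum model of acetonitrile at B3LYP-D3(BJ)/def2-SVP, in electronic energy, raises the barrier, counted from the separated molecules, by 2.2 kcal/mol.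

Where does the step lead? The two sides stand apart by a reaction energy of -51.7 kcal/mol in electronic energy between the separate, relaxed molecules of the two sides at ωB97M-V/def2-TZVP//B3LYP-D3(BJ)/def2-SVP in the gas phase. The blind forecast of -40.0 kcal/mol for the reaction energy in electronic energy between the separate, relaxed molecules of the two sides at ωB97M-V/def2-TZVP//B3LYP-D3(BJ)/def2-SVP in the gas phase came out 11.7 kcal/mol too high. The path itself comes to a reaction energy of -44.6 kcal/mol in electronic energy between the minima at the two ends of the path at ωB97M-V/def2-TZVP//B3LYP-D3(BJ)/def2-SVP in the gas phase. The geometry's own level gives a reaction energy of -51.2 kcal/mol in electronic energy between the minima at the two ends of the path at B3LYP-D3(BJ)/def2-SVP in the gas phase.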